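The forecaster thought first that the alkene in `O=C1CC[N+:9](=[CH2:2])[N-:5]1.COC[CH:7]=[CH2:8]>>COC[C@H:7]1[CH2:2][N:9]2CCC(=O)[N:5]2[CH2:8]1` would be essentially unactivated. It reasoned that the methoxymethyl group on C7 would donate only weakly through the saturated carbon.

The step drawn here, read from left to right, is a 1,3-dipolar cycloaddition of an azomethine imine to an alkene.

Partner A is `[CH2:2]=[N+:9]1CCC(=O)[N-:5]1`, which bears C2, N5 and N9, and partner B is `[CH2:8]=[CH:7]COC`, which bears C7 and C8.

Which bonds have to change? Read from the drawing, two bonds form, C2-C7 and N5-C8, and they join the two partners into one molecule. C2 is the methylene carbon on the positively charged N9, and N5 is the negatively charged ring nitrogen next to the carbonyl carbon. C7 is the alkene carbon that bears the methoxymethyl group, and C8 is the terminal alkene carbon. C2-N9 drops to a single bond, and C7-C8 drops to a single bond. No bond breaks.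

How high should the barrier be? The forecaster judged the dipole to be a stabilized, cyclic one. It reasoned that an unactivated alkene should meet such a dipole with a barrier somewhat above that for an electron-poor alkene. That barrier should stay below that of a typical thermal rearrangement.

And the two forming bonds? The forecaster reasoned that C2 would be electrophilic since it stands on the positively charged nitrogen. It expected the best orbital match between this carbon end of the dipole and the alkene pi system, which should make C2-C7 the shorter bond. N5-C8 should be the longer one, since the negative charge on N5 would be delocalized onto the carbonyl.

What would the transition state look like? The forecaster pictured both pi systems as only partly disrupted there. It reasoned that forming bonds of the lengths it had in mind should place the structure roughly midway, and it concluded that the transition state would be central.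

What kind of point lies between the two sides in the calculation? The saddle point has a single imaginary frequency of 373i cm-1. Along the path the bonds change in one stage.

Does that one motion carry both new bonds? C2-C7 makes up 68% of the stretching of the two forming bonds in the imaginary mode, and N5-C8 makes up 32% of the stretching of the two forming bonds in the imaginary mode.

How long are the forming bonds? The optimised structure has C2-C7 measuring 2.16 Å at the transition state. The forecast of 2.20 Å for C2-C7 was 0.04 Å too long, which counts as a hit.

The nitrogen-carbon contact shows N5-C8 measuring 2.25 Å. The forecast of 2.36 Å for N5-C8 was 0.11 Å too long, which counts as a hit.

For comparison, the path also offers C2-C7 measuring 1.54 Å at the product end of the path and N5-C8 measuring 1.45 Å.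

How far have the bonds changed at the saddle point? The bond orders are of Wiberg's kind, in the IAO basis and the charges are IAO charges, at B3LYP-D3(BJ)/def2-SVP. The forming bonds carry a bond order of 0.39 for C2-C7 at the transition state and a bond order of 0.31 for N5-C8. The two bonds drawn double on the left stand at a bond order of 1.36 for C2-N9 and a bond order of 1.52 for C7-C8. C2-C7 has covered 40% of the way to its product bond order, and N5-C8 has covered 31% of the way to its product bond order. On average the two forming bonds stand at 36% of their change in bond order, and the calculation adds a synchronicity of 0.88 at the transition state. The blind forecast that the transition state would be central does not hold: the transition state is early.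

What does reaching this structure cost in energy? What follows is electronic energy at ωB97M-V/def2-TZVP on geometries from B3LYP-D3(BJ)/def2-SVP in the gas phase, with each barrier counted from the separated molecules, wherever nothing else is named. The 13.6 kcal/mol of electronic energy to distort partner A, the 9.3 kcal/mol of electronic energy to distort partner B and the electronic interaction energy of -18.7 kcal/mol between them add up to the barrier of 4.2 kcal/mol in electronic energy above the separated molecules at B3LYP-D3(BJ)/def2-SVP in the gas phase. Between the two partners, the electronic distortion energy of partner B at B3LYP-D3(BJ)/def2-SVP in the gas phase, 9.3 kcal/mol, is smaller than that of partner A, 13.6 kcal/mol.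

What does the whole step release or cost? The calculation brings a reaction energy of -46.6 kcal/mol at ωB97M-V/def2-TZVP//B3LYP-D3(BJ)/def2-SVP in the gas phase, in electronic energy, between the separate, relaxed molecules of the two sides.

The last question is the height of the saddle point itself. The climb comes out as a barrier of 8.5 kcal/mol at ωB97M-V/def2-TZVP//B3LYP-D3(BJ)/def2-SVP in the gas phase, in electronic energy, above the separated molecules. The blind forecast of 17.5 kcal/mol for the barrier in electronic energy above the separated molecules at ωB97M-V/def2-TZVP//B3LYP-D3(BJ)/def2-SVP in the gas phase was 9.0 kcal/mol too high.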